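`C[N:2]1[C:4](=O)[CH2:6][C@@H:5]1c1ccncc1`

Let us start with the ring on the board. The drawn molecule is a four-membered lactam. N2 carries a methyl group, C4 carries the carbonyl oxygen, C6 is a methylene, and C5 carries a hydrogen and a pyridine ring.

We write the step as `C[N:2]1[C:4](=O)[CH2:6][C@@H:5]1c1ccncc1>>C[N:2]=[C:4]=O.c1cc([CH:5]=[CH2:6])ccn1`. As drawn, from left to right, this step is a [2+2] cycloreversion of a beta-lactam to an alkene and an isocyanate. Reading the two sides, we see that C5-N2 and C6-C4 break, while C6-C5 rises to a double bond and N2-C4 rises to a double bond. The nitrogen, C4 and the oxygen leave as methyl isocyanate, and C5 and C6 stay on the pyridine ring as its vinyl group.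

How high is this climb, from the structures alone? The forecaster reasoned that C5-N2 should stretch first. It thought the nitrogen lone pair could push into the forming cumulene. It expected the pyridine ring on C5 to stabilize the developing deficiency at that carbon by conjugation, and it reasoned that this ring would ease the barrier. The forecaster judged that the new pi bonds would repay only part of the two broken sigma bonds at the saddle point. For the products, one would expect help from a very stable cumulene and a conjugated vinyl group. The forecaster reasoned that two sigma bonds would still be traded for two pi bonds, so it concluded that the products would lie above the reactant in electronic energy.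

Now we put numbers on the board. The level is ωB97M-V/def2-TZVP//B3LYP-D3(BJ)/def2-SVP in the gas phase and the energies are given in electronic energy, unless something else is named; a barrier is counted from the reactant at its lowest located minimum. For this saddle point the calculation finds a 55.7 kcal/mol barrier in electronic energy above the reactant at its lowest located minimum at ωB97M-V/def2-TZVP//B3LYP-D3(BJ)/def2-SVP in the gas phase. On the height of the climb, the blind forecast of 45.0 kcal/mol for the barrier in electronic energy above the reactant at its lowest located minimum at ωB97M-V/def2-TZVP//B3LYP-D3(BJ)/def2-SVP in the gas phase lies 10.7 kcal/mol under the calculated value.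

We now walk through the kinds of energy for this same saddle point, one term at a time. The first stop is a 53.2 kcal/mol barrier in electronic energy with zero-point energy above the reactant at its lowest located minimum at ωB97M-V/def2-TZVP//B3LYP-D3(BJ)/def2-SVP in the gas phase. The next stop is a 53.2 kcal/mol barrier in enthalpy above the reactant at its lowest located minimum at ωB97M-V/def2-TZVP//B3LYP-D3(BJ)/def2-SVP in the gas phase. Then we reach a 53.3 kcal/mol barrier in free energy (harmonic, 1 atm) above the reactant at its lowest located minimum at ωB97M-V/def2-TZVP//B3LYP-D3(BJ)/def2-SVP in the gas phase. The low modes are the next thing we ask about, and here we have a 53.2 kcal/mol barrier in free energy (low modes after Grimme, 1 atm) above the reactant at its lowest located minimum at ωB97M-V/def2-TZVP//B3LYP-D3(BJ)/def2-SVP in the gas phase.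

The standard state of a free energy for a dissolved species is the reference concentration at which that species is counted, and pressure plays that part for a gas. The change of reference appears in a 53.3 kcal/mol barrier in free energy (harmonic, 1 M) above the reactant at its lowest located minimum at ωB97M-V/def2-TZVP//B3LYP-D3(BJ)/def2-SVP in the gas phase. Its partner for the low modes is a 53.2 kcal/mol barrier in free energy (low modes after Grimme, 1 M) above the reactant at its lowest located minimum at ωB97M-V/def2-TZVP//B3LYP-D3(BJ)/def2-SVP in the gas phase.

From where do we count? The path has a minimum of its own at the reactant end, and that starting point gives a 55.8 kcal/mol barrier in electronic energy above the minimum at the reactant end of the path at ωB97M-V/def2-TZVP//B3LYP-D3(BJ)/def2-SVP in the gas phase.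

Where does the step lead? The calculation shows a reaction energy of 13.0 kcal/mol in electronic energy between the minima at the two ends of the path at ωB97M-V/def2-TZVP//B3LYP-D3(BJ)/def2-SVP in the gas phase. We note a reaction energy of 9.9 kcal/mol in electronic energy between the minima at the two ends of the path at B3LYP-D3(BJ)/def2-SVP in the gas phase. We also write a reaction energy of 18.6 kcal/mol in electronic energy between the separate, relaxed molecules of the two sides at ωB97M-V/def2-TZVP//B3LYP-D3(BJ)/def2-SVP in the gas phase. The blind forecast of 8.0 kcal/mol for the reaction energy in electronic energy between the separate, relaxed molecules of the two sides at ωB97M-V/def2-TZVP//B3LYP-D3(BJ)/def2-SVP in the gas phase lies 10.6 kcal/mol under the calculated value.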